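`CCC(=O)C[C:7](CC(=O)CC)=[O+:4][O-:2]`

The bonds at issue are C7-O2 and C7-O4, in `CCC(=O)C[C:7](CC(=O)CC)=[O+:4][O-:2]>>CCC(=O)C[C:7]1(CC(=O)CC)[O:4][O:2]1`.

As drawn, from left to right, this step is a closure of a carbonyl oxide to a dioxirane.

What has to be made, and what has to be broken? C7-O2 forms, a new bond from the carbon to the terminal oxygen. C7-O4 drops to a single bond. No bond breaks in the drawing.

What is the molecule on the left? It is a carbonyl oxide, and C7, O4 and O2 make up an open chain with O2 at its end. C7 is doubly bonded to O4. O4 carries a formal positive charge and O2 a formal negative charge.

What sits on the carbon? C7 bears two identical chains and no hydrogen. Each chain is a methylene group attached to a ketone carbonyl, and that carbonyl carries an ethyl group.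

What is the molecule on the right? It is a dioxirane, which holds a three-membered ring of one carbon and two oxygens. C7 is the ring carbon, singly bonded to both O4 and O2. Neither of these oxygens carries a formal charge.

The comparison is of electronic energies in the gas phase; both levels are run on one set of geometries, from B3LYP-D3(BJ)/def2-SVP; a reaction energy is the difference between the reactant and the product, each at its lowest located minimum.

This step's reaction energy is -18.7 kcal/mol at B3LYP-D3(BJ)/def2-SVP and -17.0 kcal/mol at B3LYP-D3(BJ)/def2-TZVP; that is a shift of +1.7 kcal/mol.

Over 32 counted steps of this class, shifts run from +1.1 kcal/mol to +2.6 kcal/mol in eight cases of ten, with a median of +2.0 kcal/mol; this step, one of those counted, lies inside that span.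

For a further step in this class, add 2.0 kcal/mol to the value at B3LYP-D3(BJ)/def2-SVP, and the result estimates that step's reaction energy at B3LYP-D3(BJ)/def2-TZVP, with a margin of 0.9 kcal/mol (how far that span reaches from its median); that margin is on the change of level alone.

Applied to this step, the rule turns -18.7 kcal/mol into -16.7 kcal/mol (plus 2.0 kcal/mol), against -17.0 kcal/mol at B3LYP-D3(BJ)/def2-TZVP, a gap of 0.3 kcal/mol, inside the margin; the rule aside, 1.7 kcal/mol separates the value at B3LYP-D3(BJ)/def2-SVP from the value at B3LYP-D3(BJ)/def2-TZVP.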